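I begin with what the forecaster could see. It had the two structures, the list of bonds that change, the method and the medium. It had no energy, no length and no bond order from the calculation.

I look at the same drawings. The reactant is `O=[C:3]1[C@@H]([CH3:9])C[O:6]1`. It is a ring of four atoms that holds a carbonyl carbon, C3, and a ring oxygen, O6. A methyl group, C9, hangs on the ring carbon next to C3. The product is `O=[C:3]1[C@H](C[OH:6])[CH2:9]1`. Its ring has three atoms, and O6 now carries the former H9 as a hydroxyl group. I write down the changes. C9-C3 forms. O6-H9 forms. C9-H9 breaks. O6-C3 breaks. The four reacting atoms C9, H9, O6 and C3 make up the ring at the transition state.

Now the forecast. The forecaster reasoned that the hydrogen has to cross a cramped arrangement of four atoms. It reasoned that a bond of a plain methyl group must be broken with no base at hand. The barrier should therefore be very high, in the forecaster's view. The forecaster judged the small carbonyl ring of the product to be much poorer in energy than the lactone. It expected a strongly uphill step, and it expected a late transition state for that reason. The forming carbon-carbon bond should then already be fairly short. The breaking bond from carbon to hydrogen should be well stretched.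

I turn to the computed geometry. I take the new ring bond as my starting point. The optimised saddle point has C9-C3 at 2.06 Å at the transition state, against C9-C3 at 1.48 Å at the product end of the path. The blind forecast of 2.05 Å for C9-C3 at the transition state came out 0.01 Å too short, which counts as a hit. Next I ask about the bond that gives up the hydrogen. It starts with C9-H9 at 1.10 Å at the reactant end of the path, and the saddle point shows C9-H9 at 1.55 Å at the transition state. For this length, the forecast of 1.45 Å for C9-H9 came out 0.10 Å too short, which counts as a hit. The other two distances complete the ring: I find O6-H9 at 1.17 Å and O6-C3 at 2.00 Å.

Now the height. One convention before the energy: the level is ωB97M-V/def2-TZVP//B3LYP-D3(BJ)/def2-SVP in the gas phase and the energies are given in electronic energy, unless something else is named; a barrier is counted from the minimum at the reactant end of the path. The climb comes out as a barrier of 93.7 kcal/mol in electronic energy above the minimum at the reactant end of the path at ωB97M-V/def2-TZVP//B3LYP-D3(BJ)/def2-SVP in the gas phase. The blind forecast of 82.0 kcal/mol for the barrier in electronic energy above the minimum at the reactant end of the path at ωB97M-V/def2-TZVP//B3LYP-D3(BJ)/def2-SVP in the gas phase came out 11.7 kcal/mol too low. Across the whole step the calculation gives a 40.0 kcal/mol reaction energy in electronic energy between the minima at the two ends of the path at ωB97M-V/def2-TZVP//B3LYP-D3(BJ)/def2-SVP in the gas phase.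

How far have the bonds come at the top? I need a measure for that: the bond orders are of Wiberg's kind, in the IAO basis and the charges are IAO charges, at B3LYP-D3(BJ)/def2-SVP. I go bond by bond. C9-C3 stands at 24% of its change in bond order at the transition state. O6-H9 stands at 55% of its change in bond order. C9-H9 stands at 62% of its change in bond order, and O6-C3 stands at 68% of its change in bond order. Among these, O6-C3 is further along than C9-C3 at the transition state. The four forming and breaking bonds have made 52% of their change in bond order on average at the transition state. On the place of the saddle point along the path, the blind forecast that the transition state would be late does not hold: the saddle point is central.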